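Which bonds form and which break? We put the first reaction on the board, `C[C:9](=O)[CH:8](C[C:12](O)=[O:11])[OH:2]>>C[C:9](=O)[C:12](O)(C[CH:8]=[O:2])[OH:11]`, and beside it the second reaction, `C/[C:14](C[N:1](C)[C:13](N)=O)=[N:3]/O>>C[C@@:14]1([N:3](O)[C:13](N)=O)C[N:1]1C`.

Take the first reaction. C12-C9 and O11-H2 form, and C9-C8 and O2-H2 break. C8-O2 rises to a double bond and C12-O11 drops to a single bond. Now the second reaction. N1-C14 and C13-N3 form, N1-C13 breaks, and C14-N3 drops to a single bond. That is two bonds formed and one broken, beside two formed and two broken on the other drawing.

Let us read the molecules, starting with the first reaction. Its reactant is an open chain of five carbons. A methyl group sits on the ketone carbon C9, and C9 is joined to C8. C8 carries a hydroxyl group through O2 and one hydrogen of its own. H2 is the hydroxyl hydrogen on O2. A methylene group joins C8 to C12, and C12 is the carbon of a carboxylic acid, with O11 as its carbonyl oxygen. The molecule bears three groups that we can name at once: a ketone, a secondary alcohol and an acid.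

Now we trace the atoms across the arrow. The acetyl group, which is C9 with its methyl group and its oxygen, leaves C8 and ends on C12. H2 goes from O2 to O11. C8 keeps its own hydrogen and its methylene neighbour, and ends as an aldehyde carbon with O2 as its carbonyl oxygen. C12 ends with four single bonds: to C9, to the methylene carbon, to O11 and to the oxygen of the acid's original hydroxyl group. The chain on the right still has five carbons, and it now runs methyl, C9, C12, methylene, C8.

What is there at the end that was not there at the start? An aldehyde, and a carbon with two hydroxyl groups right beside the ketone. The acid and the secondary alcohol are gone; the ketone survives, now joined to C12. Reading round the changing bonds we pass C9, C8, O2, H2, O11 and C12, and come again to C9: the reacting atoms make up a ring of six atoms at the transition state, and H2 is one of its members.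

The second reaction also starts from an open chain. C14 is the carbon of an oxime: it bears a methyl group and a double bond to N3, and N3 bears a hydroxyl group. A methylene group joins C14 to N1. N1 carries a methyl group and is bonded to C13, the carbonyl carbon of a urea group with an amino group on its other side. The molecule bears two groups that we can name at once, the oxime and the urea.

Across the arrow, the carbamoyl group, which is C13 with its oxygen and its amino group, leaves N1 and ends on N3. N1 keeps its methyl group and its methylene group and takes C14 as a new neighbour. N1, the methylene carbon and C14 close a ring of three atoms, an aziridine. C14 ends with four different neighbours, the methyl carbon, the methylene carbon, N1 and N3, and the product is drawn with one configuration there. N3 ends with three single bonds, to C14, to C13 and to its hydroxyl oxygen. What is new on the right is the aziridine and a urea group with a hydroxyl group on one nitrogen; the oxime is gone. The reacting atoms N1, C14, N3 and C13 make up a ring of four atoms at the transition state, and every member of it is a heavy atom.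

Now we hold the drawings against each other. Each is a rearrangement: every atom on the left turns up on the right. Each moves a group attached through its carbonyl carbon, an acetyl group in the first reaction and a carbamoyl group in the second reaction. Each starts from an open chain, and in each the group's old site is joined through a methylene group to a carbon that changes. They part in what the group leaves and reaches: carbon to carbon in the first reaction, nitrogen to nitrogen in the second reaction. The first reaction ends in an open chain, the second reaction in a ring. The first reaction has two carbon-oxygen double bonds on each side of the arrow. The second reaction has a carbon-nitrogen and a carbon-oxygen double bond on the left and the carbon-oxygen double bond alone on the right, with the new ring in place of the other. The first reaction has nine heavy atoms and the second reaction ten.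

On the left of the acetyl drawing we count eight bonds to hydrogen: three on the methyl group, one on C8, two on the methylene group, one on O2 and one on the acid's other oxygen. On the left of the carbamoyl drawing we count eleven: three on each methyl group, two on the methylene group, two on the amino group and one on the oxime's oxygen. Both counts are unchanged on the right. H2 is the one hydrogen in either drawing that changes its partner.

Setting the two rearrangements side by side, in the first reaction a hydrogen is among the atoms whose bonds form or break, in the second reaction none is; both start from one molecule and end as one; the two are paired because their electronic barriers lie within 5.0 kcal/mol, their heavy atoms within three, they share no molecule and are not of one class.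

All barriers here stand at ωB97M-V/def2-TZVP on geometries from B3LYP-D3(BJ)/def2-SVP in the gas phase; each barrier is counted from the minimum at the reactant end of the path. Temperature 298.15 K; zero-point and thermal terms from a frequency calculation at B3LYP-D3(BJ)/def2-SVP.

The first reaction's barrier in kcal/mol: electronic energy 76.1; with zero-point energy 72.5; enthalpy 72.3; free energy (harmonic, 1 atm) 73.4; free energy (low modes after Grimme, 1 M) 72.9.

The second reaction's barrier in kcal/mol: electronic energy 75.9; with zero-point energy 74.0; enthalpy 73.3; free energy (harmonic, 1 atm) 75.6; free energy (low modes after Grimme, 1 M) 75.1.

On the board each left-hand side holds one open chain, and each right-hand side holds one product, the aldehyde and the aziridine. A move of the standard state from 1 atm to 1 M changes neither free-energy barrier: one species goes in and one saddle point comes out in each reaction. What is left of the last step once the standard state is set aside, -0.5 in the first reaction and -0.5 kcal/mol in the second, is the low modes' treatment after Grimme.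

The two barriers, within 1.0 kcal/mol of each other in electronic energy, lie 2.2 kcal/mol apart in free energy (low modes after Grimme, 1 M), the second reaction's the higher. Zero-point energy changes the first reaction's barrier less the second's by -1.7, the step to enthalpy by +0.5, the step to free energy by -1.2 and the last step by 0.0 kcal/mol: -2.4 kcal/mol in all, from +0.2 kcal/mol in electronic energy to -2.2 kcal/mol in free energy (low modes after Grimme, 1 M); a plus raises the first reaction's barrier against the second's. The largest of the four parts is that of zero-point energy; in 74 of every 100 pairs of this kind (a hydrogen at the changing bonds in one reaction alone; both from one molecule to one) drawn as this one is, computed alike, in which one step leads at all, the same step leads. With zero-point energy the first reaction's barrier changes by -3.6 and the second reaction's by -1.9 kcal/mol: the lower step, by 1.7 kcal/mol, is the first reaction's.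

The bond O2-H2 sits in the hydroxyl group on C8, the carbon that carries the acetyl group in the reactant. Above 2,500 cm-1 the first reaction has eight modes in the reactant and seven at the saddle point, the second eleven and eleven; in both the first count equals the number of bonds to hydrogen atoms; in the first reaction one bond to hydrogen breaks, O2-H2, and one such mode is missing at the saddle point; in the second reaction none breaks and none is missing. Counting the bonds to hydrogen in the acetyl shift and the carbamoyl shift apart from everything else, the first reaction's zero-point step has -5.3 from the modes above 2,500 cm-1 and +1.7 kcal/mol from all other modes together, the second's 0.0 and -1.9 kcal/mol: the part of the modes above 2,500 cm-1 is the lower in the first reaction, by 5.3 kcal/mol. Holding the acetyl shift with its moving hydrogen beside the carbamoyl shift, the zero-point step is the lower where a hydrogen is among the atoms whose bonds form or break, as in 79 of 100 pairs of this kind; here every pair of the kind is counted, whichever step leads, and only the two zero-point steps are compared. The modes above 2,500 cm-1 are the stretches of the bonds to hydrogen; in the first reaction the hydrogen whose bond breaks has no such stretch at the saddle point, and that stretch's zero-point energy comes off the barrier; of the 5.3 kcal/mol that the modes above 2,500 cm-1 put between the two zero-point steps, all other modes together take back 3.6 kcal/mol.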